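The problem as set: the reaction is `[H]/N=[C:9]1/[C:4](=C)[CH:3]1[CH:2]=O>>C=[C:4]([CH:2]=O)[CH:3]=[C:9]=N`, a single step from one molecule to one molecule. How high is the barrier, and where between the two sides does the transition state stand? On the convention: what follows is electronic energy at B3LYP-D3/TZVP in the gas phase wherever nothing else is named, with each barrier counted from the reactant as the data set optimised it on its own. Bond orders and charges are ours, at B3LYP-D3(BJ)/def2-SVP on the geometries of the RGD1 data set; the energies are that set's own, at B3LYP-D3/TZVP; the set assigned the saddle point to this reaction with a trained classifier, and it reports no path followed from it at a DFT level.

Begin with the drawn structures. The reactant `[H]/N=[C:9]1/[C:4](=C)[CH:3]1[CH:2]=O` is a three-membered carbon ring made of C3, C4 and C9. C9 carries the imine nitrogen outside the ring, C4 carries a methylene group outside the ring, and C3 carries one hydrogen and the formyl carbon C2. The product `C=[C:4]([CH:2]=O)[CH:3]=[C:9]=N` is an open chain. C4 keeps its methylene group and now holds the formyl group, and C3 sits between C4 and C9. So the bookkeeping is short. C4-C2 forms. C3-C2 breaks. C9-C4 breaks, which opens the ring. C3-C9 rises to a double bond. The four reacting atoms C2, C3, C9 and C4 make up a ring of four at the saddle point.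

What has to be decided is the cost of the step and the stretch of the two breaking bonds at the saddle point. The forecaster reasoned that opening the small ring and gaining a conjugated chain should release a good deal of energy and keep the barrier down. It reasoned that a formyl group should migrate readily, since its carbonyl carbon could take up electron density while bridging C3 and C4. Against this the forecaster argued that cleaving two bonds in one event should cost something. For the geometry it pictured C2 bridging C3 and C4 about evenly with C3-C2 stretched, and it expected the ring bond C9-C4 to be stretched beyond that.

Now the energies. The calculation gives a barrier in electronic energy at B3LYP-D3/TZVP in the gas phase (above the reactant as the data set optimised it on its own) that comes to 60.5 kcal/mol. On the height of the climb: the blind forecast of 36.0 kcal/mol for the barrier in electronic energy at B3LYP-D3/TZVP in the gas phase (above the reactant as the data set optimised it on its own) was 24.5 kcal/mol too low. For the balance between the two sides the calculation gives a reaction energy of -27.8 kcal/mol in electronic energy at B3LYP-D3/TZVP in the gas phase (between the molecules of the two sides, each as the data set optimised it on its own). For the way back it gives a reverse barrier of 88.3 kcal/mol in electronic energy at B3LYP-D3/TZVP in the gas phase (above the product as the data set optimised it on its own).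

Next the geometry at the saddle point, where the calculation gives 1.54 Å for C4-C2 and 1.92 Å for C3-C2 and 1.51 Å for C9-C4 at the transition state. The bridge is less even than the forecaster pictured, with C2 closer to C4 than to C3. On the bond from C3 to the formyl carbon: the forecast of 1.95 Å for C3-C2 was 0.03 Å too long, which counts as a hit. On the ring bond: the forecast of 2.05 Å for C9-C4 was 0.54 Å too long.

How far has each bond changed? A word on definitions: bond orders are Wiberg bond orders in the IAO basis and charges are IAO charges, at B3LYP-D3(BJ)/def2-SVP on the data set's geometries. On the migrating group: C4-C2 stands at 81% of its change in bond order at the transition state, and C3-C2 stands at 56% of its change in bond order. On the ring opening: C9-C4 stands at 17% of its change in bond order. The calculation also gives a bond order of 1.19 for C3-C9. Over all three: on average the three forming and breaking bonds stand at 51% of their change in bond order.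

Answer: a barrier of 60.5 kcal/mol in electronic energy at B3LYP-D3/TZVP in the gas phase (above the reactant as the data set optimised it on its own); a central transition state.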